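In the six-membered ring of `[cH:4]1[cH:3][n:5][n:10][cH:6][n:9]1`, C6 carries a hydrogen and stands between N9 and N10, and C3 carries a hydrogen and stands between C4 and N5. In `COC(=O)O[CH:7]=[CH2:11]`, C7 bears the oxygen of the carbonate group, and C11 is a methylene end. The step as drawn reads `[cH:4]1[cH:3][n:5][n:10][cH:6][n:9]1.COC(=O)O[CH:7]=[CH2:11]>>COC(=O)O[C@@H:7]1[C@H:3]2[CH:4]=[N:9][C@H:6]([N:10]=[N:5]2)[CH2:11]1`. As drawn, from left to right, this step is a Diels-Alder reaction of an azine with an alkene. Two bonds form, C3-C7 and C6-C11. In the drawn product N5 and N10 are joined by a double bond, and so are C4 and N9, while C7-C11 has dropped from a double to a single bond.

From the structures alone one would expect both new bonds to form through a single transition state, with no intermediate on the way. The forecaster reasoned that the oxygen on C7 would push electron density onto C11. It reasoned that C6 would be the most electron-deficient ring carbon, since two nitrogens flank it. The strongest pairing should therefore be C11 with C6, so C6-C11 should change earlier along the path than C3-C7. The forecaster reasoned that the carbonyl group would pull on the lone pair of the oxygen on C7. It expected the alkene to be somewhat less activated for that reason, and it expected the barrier to reflect this. The forecaster judged that this step would be only moderately exothermic and that its transition state would be central.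

For the path itself, unless something else is named, an energy here is an electronic energy at B3LYP-D3(BJ)/def2-SVP in the gas phase and a barrier is counted from the complex of the two partners. The charges are IAO charges and the bond orders are of Wiberg's kind, in the IAO basis.

C3-C7 and C6-C11 are the bonds to watch on the climb, and the point at 50% of the stretch of the path in which the bonds change has an electronic energy at B3LYP-D3(BJ)/def2-SVP in the gas phase of 24.5 kcal/mol above the complex of the two partners, with 2.25 Å for C3-C7 (bond order 0.33), 2.03 Å for C6-C11 (0.44). Where does the transition state lie? The transition state comes at 52% of the stretch of the path in which the bonds change. As for its position by the other measure, the blind forecast that the transition state would be central holds: the two forming bonds have made 43% of their change in bond order at the transition state, on average: by that measure (under 40% early, over 60% late) it is central; where it lies on the way, in per cent of the stretch, is another measure.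

How high is the climb to this saddle point? The calculation gives a barrier that comes to 26.2 kcal/mol in electronic energy above the complex of the two partners at ωB97M-V/def2-TZVP//B3LYP-D3(BJ)/def2-SVP in the gas phase. Beside it stands a barrier that comes to 24.5 kcal/mol in electronic energy above the complex of the two partners at B3LYP-D3(BJ)/def2-SVP in the gas phase. The blind forecast of 22.0 kcal/mol for the barrier in electronic energy above the complex of the two partners at B3LYP-D3(BJ)/def2-SVP in the gas phase proved 2.5 kcal/mol too low.

And the sequence of the two forming bonds, C3-C7 and C6-C11? The blind forecast that C6-C11 would change before C3-C7 along the path has the numbers leaning for it: they put C6-C11 ahead, though not by enough on every measure for a firm call. Regarding the course of the path as a whole, the forecast that the path would run in one stage holds: along the path the bonds change in one stage.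

On the far side of the saddle point the same two labels, C3-C7 and C6-C11, come up once more, and the point at 98% of the stretch of the path in which the bonds change has an electronic energy at B3LYP-D3(BJ)/def2-SVP in the gas phase of 1.3 kcal/mol below the complex of the two partners, with 1.74 Å for C3-C7 (bond order 0.85), 1.60 Å for C6-C11 (0.93). The point at 98% of that stretch is not the path's end: its energy stands 6.3 kcal/mol above the minimum at the product end of the path. The calculation arrives at a -7.6 kcal/mol reaction energy in electronic energy between the minima at the two ends of the path at B3LYP-D3(BJ)/def2-SVP in the gas phase. On the same geometries the more reliable ωB97M-V/def2-TZVP gives this step a reaction energy of -13.7 kcal/mol.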